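A sceptic starts with the one thing that needs no calculation, the drawing: `CO[C@@H:2]1[CH:9]=[CH:3][O:8]1>>CO/[CH:2]=[CH:9]/[CH:3]=[O:8]`. The left-hand structure holds a four-membered ring. Its members are C2, C9, C3 and O8. C2 carries the methoxy group and one hydrogen, and it is a stereocentre as drawn. Its ring neighbours are O8 and C9, so C2 bears two oxygens, the ring oxygen and the methoxy oxygen. C9 and C3 each carry one hydrogen and are joined by the double bond of the ring. O8 links C3 back to C2.

The right-hand structure has no ring. It is an open chain with the methoxy group in its old place on C2, a double bond between C2 and C9, a single bond from C9 to C3, and a carbonyl group made of C3 and O8. The methoxy oxygen and its methyl group keep the same connections on both sides of the arrow.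

Comparing the two drawings gives the list of changes. O8-C2 breaks. O8-C3 rises to a double bond. C9-C2 rises to a double bond. C3-C9 drops to a single bond. No pair of atoms that stands unbonded on the left becomes bonded on the right.

As drawn, from left to right, this step is a four-electron ring opening of a 2H-oxete.

The drawings end there, and several things remain to be known. How many stages does the path have? Where on it does the transition state lie? How high is that point? How much of the breaking bond remains there? Any number offered in reply needs its conventions stated. What follows is electronic energy at B3LYP-D3(BJ)/def2-SVP in the gas phase wherever nothing else is named, with each barrier counted from the minimum at the reactant end of the path. The bond orders are of Wiberg's kind, in the IAO basis.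

The number of stages comes from the shape of the path. The path runs in one stage.

The bond to watch along that path is the one that breaks, O8-C2. Near the start of the stretch, the atoms stand like this in the calculation: at 4% of the stretch of the path in which the bonds change the electronic energy at B3LYP-D3(BJ)/def2-SVP in the gas phase is 3.0 kcal/mol above the minimum at the reactant end of the path, with O8-C2 at 1.58 Å (bond order 0.78).

One point cannot locate a summit, so the position has to be asked for separately. The transition state comes at 52% of the stretch of the path in which the bonds change, and judged by how far the bond changes have come, the transition state is central. The breaking bond has its own midpoint, and that needs checking too. O8-C2 is half changed at 51% of the stretch of the path in which the bonds change.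

How high is the summit? The calculation reports a barrier in electronic energy above the minimum at the reactant end of the path at B3LYP-D3(BJ)/def2-SVP in the gas phase that comes to 10.3 kcal/mol. Beside it stands a barrier in electronic energy above the minimum at the reactant end of the path at ωB97M-V/def2-TZVP//B3LYP-D3(BJ)/def2-SVP in the gas phase that comes to 13.2 kcal/mol.

That leaves the molecule at the summit itself, and the question of what remains of the ring bond there. In the optimised path, at 52% of the stretch of the path in which the bonds change the electronic energy at B3LYP-D3(BJ)/def2-SVP in the gas phase is 10.3 kcal/mol above the minimum at the reactant end of the path, with O8-C2 at 1.97 Å (bond order 0.44). The point at 52% of that stretch is not the path's end: its energy stands 41.9 kcal/mol above the minimum at the product end of the path. The step has a -31.6 kcal/mol reaction energy in electronic energy between the minima at the two ends of the path at B3LYP-D3(BJ)/def2-SVP in the gas phase.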